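`C[Se@:6](=[O:5])[CH2:7][CH2:1]C1CCC1>>C[Se:6][OH:5].C1CC([CH:1]=[CH2:7])C1`

`CC(=O)N[CH2:1][CH2:7][Se@@:6](C)=[O:5]>>CC(=O)N[CH:1]=[CH2:7].C[Se:6][OH:5]`

The two reactions drawn here belong to one class: read from left to right, each is a selenoxide syn elimination.

The single change between the two structures is the group on C1: a cyclobutyl ring in the cyclobutyl member, and an acetamido group, bound through its nitrogen, in the acetamido member. The rest of each reactant is shared. Se6 carries a methyl group, the oxygen O5 and the methylene carbon C7; C7 is bonded to C1, and C1 carries H1. In both members the H1-O5 bond forms, H1-C1 and C7-Se6 break, C1-C7 rises to a double bond, and Se6-O5 drops to a single bond. The varied group sits directly on C1, a reacting atom, and stays attached to it. Each member gives a selenenic acid, in which Se6 keeps its methyl group and O5 bears the former H1, and an alkene with C1 and C7 as its double-bonded carbons: vinylcyclobutane from the cyclobutyl member, and the vinyl amide from the acetamido member.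

Both members' barriers are counted from the reactant at its lowest located minimum; each structure is optimised at B3LYP-D3(BJ)/def2-SVP, and the harmonic frequencies are computed on it at the same level; a gap is called only where it is larger than 1.0 kcal/mol; the barriers are given at B3LYP-D3(BJ)/def2-SVP, in the gas phase, all of them; 298.15 K and 1 atm, ideal gas, are the conditions of the free energies. In electronic energy the barrier is 19.1 kcal/mol for the cyclobutyl member and 22.0 kcal/mol for the acetamido member; the gap is 2.9 kcal/mol, and the lower barrier is the cyclobutyl member's. The cyclobutyl member's barrier stands at 15.3 kcal/mol and the acetamido member's at 18.0 kcal/mol in free energy; the gap is 2.7 kcal/mol, and the lower barrier is the cyclobutyl member's. The cyclobutyl member's barrier moves by -3.8 kcal/mol from electronic energy to free energy, the acetamido member's by -4.0 kcal/mol; the gap between the two, counted as the acetamido member's barrier less the cyclobutyl member's, changes from +2.9 kcal/mol to +2.7 kcal/mol, by 0.2 kcal/mol. Among 76 counted pairs that 74 reactions of the class form, the median size of a barrier's move is 3.9 kcal/mol, that of a gap's move 0.4 kcal/mol; 0.9 kcal/mol or less is the move of eight gaps in ten; the order that is called in electronic energy, in 50 pairs, stands in free energy in 40, is turned round in 1 and is too close to call in 9; this pair is one of those counted. Where a further pair of the class comes in, the gap in electronic energy carries over to free energy as it is, within 0.9 kcal/mol in eight cases of ten; a single barrier is another matter: its median move, 3.9 kcal/mol, is at least twice the gap's, 0.4 kcal/mol; none of these numbers says how accurate the harmonic treatment is. With 0.2 kcal/mol, the move of this pair's gap lies within the allowance of 0.9 kcal/mol; the cyclobutyl member has the lower barrier in electronic energy and in free energy alike: the order holds.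

How often such an estimate holds was counted on some computed cases of the class; for further cases it may hold less often.

On the same geometries the more reliable ωB97M-V/def2-TZVP gives electronic barriers of 26.9 kcal/mol for the cyclobutyl member and 30.0 kcal/mol for the acetamido member.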